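Let us begin with what sits on the reacting atoms in `O=C(O)[C@H](CC(O)=O)NC(=O)[C@H]([C@H](CC)C)NC(c1ccc(cc1)-[c:10]1[n:11][n:7][c:8](C)[n:3][n:4]1)=O.CO[CH:9]=[CH2:5]>>N([C@H](C(O)=O)CC(O)=O)C(=O)[C@H]([C@H](CC)C)NC(c1ccc([C@:10]23[N:11]=[N:7][C@@:8](C)([C@H:9]([CH2:5]3)OC)[N:3]=[N:4]2)cc1)=O`. In the ring of the substrate, C10 carries the aryl ring, with the amide para on that ring, and C8 carries a methyl group. In the methyl vinyl ether, C9 bears the methoxy group and C5 is the bare methylene end. The bonds that must form are C10-C5 and C8-C9. On the drawn product side, C5-C9 becomes single, while N4-N3 and N7-N11 each rise to a double bond. The reaction is a cycloaddition of an alkene to a tetrazine, as far as the bicycle that still holds nitrogen.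

What might we reason from these drawings? The forecaster was given the drawings, the bonds that change, the method and the questions, and no number. The forecaster reasoned that the oxygen lone pair would push electron density onto C5. The forecaster judged C10 the better acceptor because the aryl group could stabilise developing charge in the ring. It thought the methyl group on C8 would donate electrons. The forecaster concluded that the transition state would be clearly uneven, with C10-C5 the shorter bond and C8-C9 the longer one. For the height of the barrier, the forecaster reasoned that the ring would be very reactive, and it thought the methyl and aryl groups would stabilise that ring slightly. Behind the energies and coordinates stands OrbMol v2 (a neural network potential). The potential mimics ωB97M-V with def2-TZVPD. A small network taught on similar steps at the potential's target DFT level corrected both geometries and energies.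

Now let us look at the saddle point itself. There we find a C10-C5 length of 2.00 Å and C8-C9 at 2.20 Å at the transition state. The guess of 2.08 Å for C10-C5 is 0.08 Å longer than the calculated value. On the methyl-bearing side, the guess of 2.45 Å for C8-C9 is 0.25 Å longer than the calculated value.

How far have the bonds changed in this picture? GFN2-xTB gave both the charges and the Wiberg bond orders. Across the forming bonds we read a bond order of 0.41 for C10-C5 at the saddle point and a bond order of 0.26 for C8-C9. Inside the ring, the computation returns a bond order of 1.56 for N4-N3 and a bond order of 1.54 for N7-N11. The alkene carbons show a bond order of 1.43 for C5-C9.

Which partner gives electrons? The methyl vinyl ether has given up electron density at the saddle point, and the substrate has taken up electron density at the transition state.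

Now we can ask how high the climb is. Barriers count from the partners' complex, in gas-phase electronic energy. For this step we arrive at a barrier that comes to 22.3 kcal/mol. The blind forecast of 15.0 kcal/mol for the barrier lies 7.3 kcal/mol under the calculated value. Just one starting conformer and arrangement of the partners was followed.

What does the bicycle look like? It has C10-C5 at 1.55 Å at the product end of the path and C8-C9 measuring 1.56 Å in the path's last minimum. For the whole step, we find an energy of reaction of -10.1 kcal/mol between the minima at either end.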